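Let's start with the drawing: `COc1ccc([Se@@:8]([CH2:7][CH3:1])=[O:9])cc1>>[CH2:1]=[CH2:7].COc1ccc([Se:8][OH:9])cc1`. What do you see at the reacting atoms? Se8 bears O9, an ethyl group through C7, and an aryl ring with a methoxy group para to the selenium. As drawn, from left to right, this step is a selenoxide syn elimination.

Which molecules stand on each side? On the left you have one, the selenoxide `[CH3:1][CH2:7][Se@@:8](=[O:9])c1ccc(OC)cc1`, with a stereo mark at Se8. On the right you have two: ethene, `[CH2:1]=[CH2:7]`, and the selenenic acid `COc1ccc([Se:8][OH:9])cc1`, in which Se8 bears the aryl ring and O9 bears the former H1.

What is new on the product side? The bond H1-O9 forms. And what is gone? H1-C1 breaks, and H1 passes from C1 to O9. C7-Se8 breaks as well, and the two carbons leave selenium as ethene. Now look at those two carbons. On the left, C1 is a methyl carbon and C7 is a methylene carbon bonded to selenium. On the right, each is a methylene end, and C1-C7 rises to a double bond. What about the selenium-oxygen bond? It is drawn double on the left and single on the right, and the selenium on the right carries no stereo mark.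

A reaction energy is the difference between the separate, relaxed molecules of the two sides; electronic energies in the gas phase are used throughout; the geometries come from B3LYP-D3(BJ)/def2-SVP and stay the same at both levels. This step's reaction energy is 6.0 kcal/mol at M06-2X/def2-TZVP and 6.6 kcal/mol at ωB97M-V/def2-TZVP: the reaction energy shifts by +0.6 kcal/mol. Within the class, over 99 counted steps, the shift has a median of +1.0 kcal/mol, eight of ten from +0.6 kcal/mol to +1.4 kcal/mol; this step, one of those counted, lies at the lower end of that span. As to a further step of the class, its reaction energy at M06-2X/def2-TZVP plus 1.0 kcal/mol stands for the one at ωB97M-V/def2-TZVP; 0.4 kcal/mol is the margin (how far that span reaches from its median); that margin is on the change of level alone. For this step the rule yields 6.0 kcal/mol plus 1.0 kcal/mol, that is 7.0 kcal/mol; the value computed at ωB97M-V/def2-TZVP is 6.6 kcal/mol, 0.4 kcal/mol away, inside the margin.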